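`C/[C:3](N[NH:9][CH:4]=O)=[N:6]\O`

The ring of four atoms in which the bonds change at the saddle point, C3, N6, C4 and N9, belongs to the reaction `C/[C:3](N[NH:9][CH:4]=O)=[N:6]\O>>C[C:3]1([N:6](O)[CH:4]=O)N[NH:9]1`. In this step two carbon-nitrogen bonds form, a carbon-nitrogen bond breaks and a carbon-nitrogen double bond becomes a single bond; the steps of its class, steps that start from one molecule, taken from a public data set and computed anew, all share this pattern of bonds between the same elements. The sorting looks at the changing bonds and at which of them share an atom, at nothing beyond in the molecule; the members hold up to 10 non-hydrogen atoms.

What is the reactant? It is an open chain. C3 carries a methyl group and a double bond to N6, and N6 carries a hydroxyl group. C3 is also bonded to a nitrogen with one hydrogen, and that nitrogen is joined to N9. N9 carries one hydrogen and the formyl group, whose carbon is C4, with its own hydrogen and a double bond to oxygen.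

Which bonds change, and between which atoms? N9-C3 forms, between two atoms that the reactant holds one nitrogen apart. C4-N6 forms and N9-C4 breaks: the formyl carbon C4 is bonded to N6 in place of N9. C3-N6 drops to a single bond.

What is new in the product? A ring of three atoms, made of C3, N9 and the nitrogen between them. C3 bears the methyl group, both ring nitrogens and N6. N6 bears the hydroxyl group and the formyl group as well as C3. N9 keeps one hydrogen beside its two ring bonds.

The two barriers are taken from the minimum at the reactant end of the path; one level serves throughout, B3LYP-D3(BJ)/def2-SVP in the gas phase, for geometries and harmonic frequencies too; in this class one molecule passes through the saddle point. Vibrations keep half a quantum each even at absolute zero: the zero-point energy; its change on the way to the saddle point goes into the barrier. This step's barrier goes from 71.4 kcal/mol in electronic energy to 69.7 kcal/mol with zero-point energy: by -1.7 kcal/mol. 97 of this class's steps give a median correction of -1.9 kcal/mol; their middle four fifths span -3.4 kcal/mol to -1.0 kcal/mol; the step told here lies inside that range. A margin of 1.5 kcal/mol around the electronic barrier less 1.9 kcal/mol took in at least four in five of these steps: keep it for a further step. On this step the rule predicts 69.5 kcal/mol, the calculation finds 69.7 kcal/mol, 0.2 kcal/mol away, inside the margin.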